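`COC[N:1]=[N+:2]=[N-:9].COC(=O)C[C:8](C)=[CH2:6]`

Good morning, everyone. Begin with a ring of five atoms, the place in which the bonds change: N1, N2 and N9 on one side, C6 and C8 on the other. Here is the reaction as drawn, with those labels on it: `COC[N:1]=[N+:2]=[N-:9].COC(=O)C[C:8](C)=[CH2:6]>>COC[N:1]1[N:2]=[N:9][CH2:6][C@@:8]1(C)CC(=O)OC`. The step drawn here, read from left to right, is a 1,3-dipolar cycloaddition of an azide to an alkene.

Take the left-hand side. You have the azide `COC[N:1]=[N+:2]=[N-:9]`, a chain of three nitrogens in the order N1, N2, N9. N1 carries the methoxymethyl group, N2 bears a formal positive charge and N9 a formal negative charge, and each link in the chain is drawn as a double bond. Next to it you have the alkene `[CH2:6]=[C:8](C)CC(=O)OC`. Its double bond runs between C8 and C6. C6 is a methylene end with two hydrogens, and C8 carries a methyl group and a side chain in which one methylene group leads to the ester group.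

Now the right-hand side, `COC[N:1]1[N:2]=[N:9][CH2:6][C@@:8]1(C)CC(=O)OC`, which contains a five-membered ring. Walk around that ring and you pass N1, N2, N9, C6 and C8. You will find the methoxymethyl group still on N1, and C8 keeps its methyl group and its side chain. Two bonds form, N1-C8 and N9-C6. Both C8-C6 and N1-N2 drop to a single bond. N2-N9 is drawn as a double bond on both sides.

From here on you need numbers, and two conventions come with them. For the energies, unless something else is named, an energy here is an electronic energy at B3LYP-D3(BJ)/def2-SVP in the gas phase and a barrier is counted from the complex of the two partners. For the bonds, bond orders are Wiberg bond orders in the IAO basis and charges are IAO charges.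

Now follow the path from the reactant end. Where does the transition state lie? 41% of the stretch of the path in which the bonds change lies before the transition state. Put your eye on N1-C8 and N9-C6 at that point: once 41% of the stretch of the path in which the bonds change lies behind, the electronic energy at B3LYP-D3(BJ)/def2-SVP in the gas phase has come to 18.7 kcal/mol above the complex of the two partners; N1-C8 measures 2.21 Å (bond order 0.27), N9-C6 measures 2.14 Å (0.36). How far have the forming bonds come there by bond order? The two forming bonds have made 33% of their change in bond order at the transition state, on average: by that measure (under 40% early, over 60% late) it is early; where it lies on the way, in per cent of the stretch, is another measure. How high is the barrier? The climb comes out as a barrier of 18.7 kcal/mol at B3LYP-D3(BJ)/def2-SVP in the gas phase, in electronic energy, above the complex of the two partners. Beside it stands a barrier of 23.6 kcal/mol at ωB97M-V/def2-TZVP//B3LYP-D3(BJ)/def2-SVP in the gas phase, in electronic energy, above the complex of the two partners. Along the path the bonds change in one stage.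

Where do N1-C8 and N9-C6 stand near the close of the stretch? Once 97% of the stretch of the path in which the bonds change lies behind, the electronic energy at B3LYP-D3(BJ)/def2-SVP in the gas phase has come to 13.6 kcal/mol below the complex of the two partners; N1-C8 measures 1.66 Å (bond order 0.84), N9-C6 measures 1.53 Å (0.97). At 97% of that stretch the path is not yet at its end: the energy there lies 11.6 kcal/mol above the minimum at the product end of the path. For the step, the calculation gives a -25.2 kcal/mol reaction energy at B3LYP-D3(BJ)/def2-SVP in the gas phase, in electronic energy, between the minima at the two ends of the path.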